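Let us start with the reactant as drawn, `C/[CH:1]=[CH:7]/[CH2:3][B-:8](F)(F)[N+:6](C1OCCO1)=[CH2:9]`. B8 carries two fluorines and a formal negative charge, and it is bonded to C3 and to N6. C3 is a methylene carbon joined to C7, and C7 is double-bonded to C1, which bears a methyl group. N6 has a formal positive charge, a double bond to the methylene end C9, and a single bond to the carbon between the two oxygens of a five-membered ring. So C1 and C9 are linked through C7, C3, B8 and N6.

Now we write the other side, `C[C@@H:1]([CH2:9][N:6](C1OCCO1)[B:8](F)F)[CH:7]=[CH2:3]`. There C1 is bonded to C9 and to its methyl group, and B8 remains on N6 with its two fluorines.

As drawn, from left to right, this step is a transfer of the allyl group from boron to the imine carbon within the adduct of an allylborane with an imine, over a ring of six, giving an aminoborane.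

Reading the two sides against each other, C1-C9 forms and C3-B8 breaks. C7-C3 rises to a double bond, C1-C7 drops to a single bond, and N6-C9 drops to a single bond.

We take the saddle point and the minima on both sides as optimised at B3LYP-D3(BJ)/def2-SVP, and every other level is a single point on those geometries. At the saddle point, C1, C7, C3, B8, N6 and C9 form a ring of six atoms, in a chair.

How high is this saddle point above the reactant? What does each of the other levels give for it? And how far does each stand from the geometry's own level?

Here the level is B3LYP-D3(BJ)/def2-SVP in the gas phase, energies are told in electronic energy and a barrier is measured from the reactant at its lowest located minimum, save where something else is named. Our starting number is a 3.9 kcal/mol barrier in electronic energy above the reactant at its lowest located minimum at B3LYP-D3(BJ)/def2-SVP in the gas phase. Next on the board comes a 5.4 kcal/mol barrier in electronic energy above the reactant at its lowest located minimum at B3LYP/6-31G(d)//B3LYP-D3(BJ)/def2-SVP in the gas phase. Beneath it we write a 6.2 kcal/mol barrier in electronic energy above the reactant at its lowest located minimum at ωB97X-D/6-311+G(d,p)//B3LYP-D3(BJ)/def2-SVP in the gas phase.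

Now the product end of the step. For the geometry's own level we note a reaction energy of -25.2 kcal/mol in electronic energy between the reactant and the product, each at its lowest located minimum at B3LYP-D3(BJ)/def2-SVP in the gas phase. Beside it stands a reaction energy of -25.4 kcal/mol in electronic energy between the reactant and the product, each at its lowest located minimum at B3LYP/6-31G(d)//B3LYP-D3(BJ)/def2-SVP in the gas phase. The remaining level gives a reaction energy of -26.6 kcal/mol in electronic energy between the reactant and the product, each at its lowest located minimum at ωB97X-D/6-311+G(d,p)//B3LYP-D3(BJ)/def2-SVP in the gas phase.

Back to the saddle point, then, with the levels in the same order. Going from B3LYP-D3(BJ)/def2-SVP to B3LYP/6-31G(d)//B3LYP-D3(BJ)/def2-SVP, in electronic energy in the gas phase, raises the barrier, counted from the reactant at its lowest located minimum, by 1.5 kcal/mol. For the remaining level, going from B3LYP-D3(BJ)/def2-SVP to ωB97X-D/6-311+G(d,p)//B3LYP-D3(BJ)/def2-SVP, in electronic energy in the gas phase, raises the barrier, counted from the reactant at its lowest located minimum, by 2.3 kcal/mol.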